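Which bonds have to be made, and which broken, in `[CH2:5]=[O+:2][O-:8].COC(=O)[C:4](F)=[CH2:1]>>COC(=O)[C@@:4]1(F)[O:8][O:2][CH2:5][CH2:1]1`? The step drawn here, read from left to right, is a 1,3-dipolar cycloaddition of a carbonyl oxide to an alkene. You need two new bonds: C5-C1 forms and O8-C4 forms. And what is gone? Two double bonds: C5-O2 drops to a single bond and C1-C4 drops to a single bond. Now, what are the molecules? On the left you have the carbonyl oxide `[CH2:5]=[O+:2][O-:8]`, a chain of three heavy atoms. C5 is a methylene end, O2 in the middle carries the formal plus charge, and O8 at the other end carries the formal minus charge. Beside it stands the alkene `COC(=O)[C:4](F)=[CH2:1]`. Its C1 is a methylene end, while C4 carries a fluorine atom and a methoxycarbonyl group. And on the right? You have one molecule, `COC(=O)[C@@:4]1(F)[O:8][O:2][CH2:5][CH2:1]1`, with both formal charges gone. Its ring has five members, two of them neighbouring oxygen atoms. Look at C4 in that product: it has four different neighbours, and the drawing fixes its configuration. Both levels are run on one set of geometries, from B3LYP-D3(BJ)/def2-SVP; by reaction energy is meant the difference between the separate, relaxed molecules of the two sides; all energies are electronic energies in the gas phase. This step's reaction energy is -71.4 kcal/mol at B3LYP-D3(BJ)/def2-SVP and -64.6 kcal/mol at B3LYP-D3(BJ)/def2-TZVP: the reaction energy shifts by +6.8 kcal/mol. Among the 241 steps counted for this class, the same change of level shifts the reaction energy by +7.1 kcal/mol in the median, by +6.5 kcal/mol to +8.1 kcal/mol in eight of ten; among those counted, this step lies inside that span. On a further step of the class, add 7.1 kcal/mol to its reaction energy at B3LYP-D3(BJ)/def2-SVP to estimate the one at B3LYP-D3(BJ)/def2-TZVP, allowing 1.0 kcal/mol, as far as that span reaches from the median; the margin is on the shift between the two levels alone, not on how accurate either level is. Worked on this step, -71.4 kcal/mol plus 7.1 kcal/mol makes -64.3 kcal/mol, where B3LYP-D3(BJ)/def2-TZVP gives -64.6 kcal/mol; the difference, 0.3 kcal/mol, is inside the margin. B3LYP-D3(BJ)/def2-TZVP puts this step's reaction energy too high: on the same geometries ωB97M-V/def2-TZVP gives -75.7 kcal/mol.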